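Look at the two molecules with me before any energy comes up. The first is `O=[CH:3][NH:1]O`: the formyl carbon C3 carries a carbonyl oxygen and a hydrogen, and it is bonded to N1, which bears a hydrogen and a hydroxyl group. The second is `N[CH:9]=[O:6]`: here C9 carries an amino group and a hydrogen, and it is double-bonded to O6. The product is `N[C@H:9]([O:6][CH:3]=O)[NH:1]O`.

What has to happen between the two drawings? N1-C9 forms and C3-O6 forms. N1-C3 breaks. C9-O6 drops to a single bond. So the hydroxyamino group moves from the formyl carbon onto the other molecule's carbonyl carbon, and the formyl group ends up on what was the carbonyl oxygen. How many atoms take part at the saddle point? Count them: N1, C3, O6 and C9, and there the reacting atoms form a ring of four atoms.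

Now you need a convention before you hear any number: barriers are counted from the separated molecules; unless something else is named they are given in electronic energy, in the gas phase, at B3LYP-D3(BJ)/def2-SVP. How high is the climb with the geometries at their own level? The calculation gives a barrier of 33.3 kcal/mol in electronic energy above the separated molecules at B3LYP-D3(BJ)/def2-SVP in the gas phase.

How much does that number move when you keep the optimised structures and change only the level? Take the same functional and basis set with the correction term left off: going from B3LYP-D3(BJ)/def2-SVP to B3LYP/def2-SVP//B3LYP-D3(BJ)/def2-SVP, in electronic energy in the gas phase, raises the barrier, counted from the separated molecules, by 4.1 kcal/mol. You then read a barrier of 37.4 kcal/mol in electronic energy above the separated molecules at B3LYP/def2-SVP//B3LYP-D3(BJ)/def2-SVP in the gas phase.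

Next you change both functional and basis set, and going from B3LYP-D3(BJ)/def2-SVP to M06-2X/def2-TZVP//B3LYP-D3(BJ)/def2-SVP, in electronic energy in the gas phase, raises the barrier, counted from the separated molecules, by 1.6 kcal/mol. For this second functional the calculation gives a barrier of 34.9 kcal/mol in electronic energy above the separated molecules at M06-2X/def2-TZVP//B3LYP-D3(BJ)/def2-SVP in the gas phase.

And the third functional, on that same basis set? Here going from B3LYP-D3(BJ)/def2-SVP to ωB97M-V/def2-TZVP//B3LYP-D3(BJ)/def2-SVP, in electronic energy in the gas phase, raises the barrier, counted from the separated molecules, by 1.4 kcal/mol. For it the calculation gives a barrier of 34.7 kcal/mol in electronic energy above the separated molecules at ωB97M-V/def2-TZVP//B3LYP-D3(BJ)/def2-SVP in the gas phase.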